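Read from the drawing, `C[C:9](=O)[O:7]/[CH:2]=[N:5]/C1OCCO1>>C[C:9](=O)[N:5](C1OCCO1)[CH:2]=[O:7]` has an acetyl group on O7 and a dioxolane ring on N5, and C2, which carries one hydrogen, links these two heteroatoms. The step drawn here, read from left to right, is a Mumm rearrangement. The reactant is an open chain running from the acetyl group to the ring. The methyl group sits on C9, and C9 also carries its carbonyl oxygen and a single bond to O7. O7 is singly bonded to C2, and C2 is joined by a double bond to N5. The other substituent on N5 is a carbon of the five-membered ring, and that carbon stands between the two ring oxygens. Both molecules are drawn with no formal charges and contain the same atoms, so the two are isomers. O7 and N5 share C2 as a neighbour, so the partner of C9 changes from one atom on C2 to the other. Four bonds change in this step. N5-C9 forms and O7-C9 breaks. C2-O7 rises to a double bond, and C2-N5 drops to a single bond. The methyl group, the hydrogen on C2 and the dioxolane ring are the same on both sides. The product is an imide: N5 now bears the acetyl group, a formyl group and the ring, and O7 is the formyl oxygen on C2. On geometries from B3LYP-D3(BJ)/def2-SVP throughout: electronic energies in the gas phase, with barriers from the reactant at its lowest located minimum. Between B3LYP-D3(BJ)/def2-SVP and ωB97M-V/def2-TZVP this step's barrier moves by +1.8 kcal/mol: from 22.6 kcal/mol to 24.4 kcal/mol. The 110 steps of its class computed alike show +1.9 kcal/mol in the median for that change, eight of ten between +0.8 kcal/mol and +2.7 kcal/mol: this step lies inside that span. For a next step of this class computed alike: add the class's median to the barrier at B3LYP-D3(BJ)/def2-SVP and allow for 1.1 kcal/mol: in eight of ten or more of these steps the sum lay that near the barrier at ωB97M-V/def2-TZVP. On this step itself 22.6 kcal/mol with the median added gives 24.5 kcal/mol, 0.1 kcal/mol from the 24.4 kcal/mol at ωB97M-V/def2-TZVP: within that allowance; taken as it is, the barrier at B3LYP-D3(BJ)/def2-SVP misses that at ωB97M-V/def2-TZVP by 1.8 kcal/mol; this step is itself among the 110 steps counted.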